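The forecaster saw the structures and the bonds that change, together with the level and the medium, and it saw no number of the calculation. What it could not see was any energy or any length. The step as drawn is `Cc1cc(N2CCN(c3ccc(F)cc3)CC2)nc2c([S@@:9]([CH2:2][CH:3]=[CH2:4])=[O:5])cccc12>>[CH2:2]=[CH:3][CH2:4][O:5][S:9]c1c2nc(cc(C)c2ccc1)N1CCN(c2ccc(F)cc2)CC1`. In kind, the step is a [2,3]-sigmatropic shift of an allyl sulfoxide.

In the reactant S9 carries O5, an aromatic carbon and the methylene carbon C2 of an allyl chain, whose double bond joins C3 and C4. In the product O5 is bonded to S9 and to C4, and the double bond joins C2 and C3. C2-S9 breaks and C4-O5 forms. S9-O5 becomes single, C4-C3 turns into a single bond, and C3-C2 becomes double. Elsewhere on the ring system stand a methyl group and a piperazine ring bearing a fluorophenyl group.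

The forecaster reasoned that C2-S9 was long and weak. It thought that the allylic position would help this bond break. The forecaster concluded that the step should be fairly easy. The forecaster assumed that the unsubstituted allyl group would give neither terminus any special stabilisation. The forecaster thought that the electron-poor ring might stabilise the sulfur as it gained electron density and lost valence. That effect might lower the barrier slightly compared with a simple alkyl sulfoxide. The remote piperazine and fluorophenyl groups were expected to matter little. From these reasons the forecaster inferred a value for the barrier. It expected C2-S9 to be stretched substantially at the saddle point. The forecaster pictured the forming bond C4-O5 there as fairly advanced but incomplete.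

The energies come next. Barriers start from the minimum on the reactant side, in gas-phase electronic energy. Coordinates and energies come from the neural network potential OrbMol v2. For the overall change the calculation yields a reaction energy that comes to 2.1 kcal/mol between the minima at either end. For the climb itself it gives a barrier that comes to 25.2 kcal/mol. The blind guess of 21.0 kcal/mol for the barrier was 4.2 kcal/mol too low. The path began from a single starting conformer.

The bonds themselves remain. Bond orders are of Wiberg's kind, by GFN2-xTB. Among the bonds that persist in both structures, the optimised saddle point shows a bond order of 1.57 for S9-O5 at the saddle point, beside a bond order of 1.51 for C3-C2 and a bond order of 1.41 for C4-C3. On the sulfur side the computation returns a bond order of 0.36 for C2-S9. The lengths of this bond are C2-S9 measuring 1.84 Å at the path's start and C2-S9 measuring 2.40 Å in the transition state. The guess of 2.40 Å for C2-S9 came out right to the printed digit. On the oxygen side stands a bond order of 0.39 for C4-O5. The lengths of this bond are C4-O5 measuring 1.44 Å at the path's end and C4-O5 measuring 1.95 Å in the transition structure. The guess of 2.05 Å for C4-O5 turned out 0.10 Å too long. The potential aims to copy ωB97M-V in def2-TZVPD. One shift fitted to DFT on steps of this kind lowered the energy of the saddle point by three tenths of a kcal/mol.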